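I start from `C=[C:8]([C:3](C)=O)/[C:2](N)=[CH:1]\C` and read what sits where. C8 carries a terminal methylene group, the acetyl carbon C3, and C2. C2 carries the amino group and is drawn with a double bond to C1. C1 carries a methyl group and one hydrogen. C3 is the carbonyl carbon of the acetyl group, with its own methyl group.

Now the product, `C=[C:8]=[C:2](N)[CH:1](C)[C:3](C)=O`. The acetyl group has moved. C3 sits on C1 now. C8 is left with two drawn double bonds, one to the methylene carbon and one to C2. The amino group stays on C2.

I list the bonds. C3-C1 forms. C3-C8 breaks. C2-C8 rises to a double bond. C2-C1 drops to a single bond. The atoms C3, C8, C2 and C1 are joined in a loop once the new contact is counted, and the reacting atoms form a ring of four atoms at the transition state.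

My questions. How high is the barrier? Where on the path does the transition state lie? Do the two bonds at C3 change at once, or one after the other?

I need conventions before any number. For energies: unless something else is named, an energy here is an electronic energy at B3LYP-D3(BJ)/def2-SVP in the gas phase, and a barrier is counted from the minimum at the reactant end of the path. For bonds: the bond orders are of Wiberg's kind, in the IAO basis.

I walk the path from the reactant end. I watch C3 and its two partners, C1 and C8. What are the two distances, and what has been paid in energy? In the calculation, 26% into the stretch of the path in which the bonds change, the electronic energy at B3LYP-D3(BJ)/def2-SVP in the gas phase stands at 34.5 kcal/mol above the minimum at the reactant end of the path; C3-C1 is 2.22 Å long (bond order 0.18), C3-C8 is 1.55 Å long (0.91).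

Next I want the top. Where is it? I find that the transition state lies at 58% of the stretch of the path in which the bonds change. I look at the same two contacts there, side by side. At that place, 58% into the stretch of the path in which the bonds change, the electronic energy at B3LYP-D3(BJ)/def2-SVP in the gas phase stands at 56.9 kcal/mol above the minimum at the reactant end of the path; C3-C1 is 1.76 Å long (bond order 0.68), C3-C8 is 1.73 Å long (0.67).

That settles the height on this path. The computed climb is a barrier of 56.9 kcal/mol in electronic energy above the minimum at the reactant end of the path at B3LYP-D3(BJ)/def2-SVP in the gas phase. A second level on the same geometries yields a barrier of 59.5 kcal/mol in electronic energy above the minimum at the reactant end of the path at ωB97M-V/def2-TZVP//B3LYP-D3(BJ)/def2-SVP in the gas phase.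

Now the sequence. I have two bonds at one carbon, one made and one given up. Which of them moves on the path ahead of the other? On this the calculation is plain: along the path C3-C8 lags behind C3-C1.

One place is left, the product end of the stretch. I look once again at C3, at its distance to C1 and to C8, and at the energy that remains. There, 100% into the stretch of the path in which the bonds change, the electronic energy at B3LYP-D3(BJ)/def2-SVP in the gas phase stands at 29.0 kcal/mol above the minimum at the reactant end of the path; C3-C1 is 1.55 Å long (bond order 0.92), C3-C8 is 2.35 Å long (0.07).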